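Which bonds have to be made, which have to be broken, and between which labelled atoms? Read the drawing with me: `C[c:3]1[cH:7][cH:1]c(=O)o[cH:5]1.CS[C:4]#[C:8]C>>CS[C:4]1=[C:8](C)[C@H:1]2C(=O)O[C@@H:5]1[C:3](C)=[CH:7]2`. As drawn, from left to right, this step is a Diels-Alder reaction of a 2-pyrone with an alkyne. Take the pyrone `C[c:3]1[cH:7][cH:1]c(=O)o[cH:5]1`. Its ring holds five carbons and one oxygen, and you can write it with double bonds at C1-C7 and C3-C5. C1 carries a hydrogen and is joined to the carbonyl carbon; C5 carries a hydrogen and is joined to the ring oxygen; C3, between C5 and C7, carries a methyl group. The alkyne `C[C:8]#[C:4]SC` has a methylthio group on C4 and a methyl group on C8. What forms? C1-C8 forms, and C5-C4 forms. What breaks? As drawn, nothing. C1-C7 drops to a single bond, C3-C5 drops to a single bond, C7-C3 rises to a double bond, and C8-C4 drops to a double bond. Where do C1 and C5 end up? In `CS[C:4]1=[C:8](C)[C@@H:1]2[CH:7]=[C:3](C)[C@H:5]1OC2=O` they are bridgeheads, linked by three bridges of two atoms each: C8 and C4, C7 and C3, and the carbonyl carbon with the ring oxygen. A barrier is counted from the separated molecules; one level serves throughout, B3LYP-D3(BJ)/def2-SVP, and the energies are electronic; every structure stays as optimised in the gas phase; a solvent model changes the energy alone. For this step the calculation gives a barrier of 16.9 kcal/mol in the gas phase and of 17.6 kcal/mol in a conductor-like polarizable continuum model of toluene; that makes a shift of +0.7 kcal/mol. Taking the 389 counted steps of the class together, the median shift of the barrier is +0.7 kcal/mol; eight of ten lie between +0.3 kcal/mol and +1.2 kcal/mol; this step belongs to those counted and lies within that span. When a further step of the class is taken up, add 0.7 kcal/mol to the value in the gas phase, and the result estimates that step's barrier in the conductor-like model of toluene, plus or minus 0.5 kcal/mol, the span's greatest distance from the median; no error of a continuum model is in that margin, only the spread of the shift; more than half of the median shift is margin here (0.5 kcal/mol of 0.7 kcal/mol): the direction carries to a further step, the size much less so. For the step at hand, 16.9 kcal/mol plus 0.7 kcal/mol gives 17.6 kcal/mol, the very value computed in the conductor-like model of toluene, to the tenth; the barrier in the gas phase, left as it is, lies 0.7 kcal/mol from the value computed in the conductor-like model of toluene.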